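Let us put the two molecules on the board and look at what sits where. We write the step out in full: `O=[C:9]=[C:5](Cl)Cl.C1COC(C[C:6]#[CH:7])O1>>O=[C:9]1[C:5](Cl)(Cl)[CH:7]=[C:6]1CC1OCCO1`. On the left, C9 carries the oxygen and is double-bonded to C5, and C5 bears both chlorines. In the partner, C7 is the end of the triple bond and carries its hydrogen, while C6 carries a methylene group that leads on to a five-membered ring with two oxygens. Two bonds form, C5-C7 and C9-C6. C5-C9 drops to a single bond, and C6-C7, drawn triple on the left, is drawn double on the right. In the product, C5, C7, C6 and C9 make a four-membered ring, with the carbonyl at C9 and the two chlorines still on C5.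

The step drawn here, read from left to right, is a [2+2] cycloaddition of a ketene with an alkyne to a cyclobutenone.

The saddle point and the minima on both sides are optimised at B3LYP-D3(BJ)/def2-SVP, and every other level we look at is a single point on those geometries. So what do we want to know? How high is the barrier, how much energy separates the two sides, and how far do those numbers differ from level to level?

Energies are given in electronic energy at B3LYP-D3(BJ)/def2-SVP in the gas phase and a barrier is counted from the separated molecules, unless something else is named. For this step, the calculation has a barrier of 13.0 kcal/mol in electronic energy above the separated molecules at B3LYP-D3(BJ)/def2-SVP in the gas phase. Between the two sides we write a reaction energy of -60.5 kcal/mol in electronic energy between the separate, relaxed molecules of the two sides at B3LYP-D3(BJ)/def2-SVP in the gas phase.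

We take the name that the geometry's level already carries and write down a barrier of 16.8 kcal/mol in electronic energy above the separated molecules at B3LYP/6-31G(d)//B3LYP-D3(BJ)/def2-SVP in the gas phase. With B3LYP-D3(BJ)/def2-SVP as the reference, B3LYP/6-31G(d)//B3LYP-D3(BJ)/def2-SVP gives a barrier, counted from the separated molecules, that is 3.8 kcal/mol higher, in electronic energy in the gas phase. The two sides of the step now stand at a reaction energy of -55.4 kcal/mol in electronic energy between the separate, relaxed molecules of the two sides at B3LYP/6-31G(d)//B3LYP-D3(BJ)/def2-SVP in the gas phase.

Now we keep that basis set and put a new name in front of it. The step has a barrier of 16.4 kcal/mol in electronic energy above the separated molecules at M06-2X/6-31G(d)//B3LYP-D3(BJ)/def2-SVP in the gas phase. With B3LYP-D3(BJ)/def2-SVP as the reference, M06-2X/6-31G(d)//B3LYP-D3(BJ)/def2-SVP gives a barrier, counted from the separated molecules, that is 3.4 kcal/mol higher, in electronic energy in the gas phase. Across the step we note a reaction energy of -61.3 kcal/mol in electronic energy between the separate, relaxed molecules of the two sides at M06-2X/6-31G(d)//B3LYP-D3(BJ)/def2-SVP in the gas phase.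

Next comes the basis set of the geometry's level, under a further name, with a barrier of 17.1 kcal/mol in electronic energy above the separated molecules at ωB97X-D/def2-SVP//B3LYP-D3(BJ)/def2-SVP in the gas phase. With B3LYP-D3(BJ)/def2-SVP as the reference, ωB97X-D/def2-SVP//B3LYP-D3(BJ)/def2-SVP gives a barrier, counted from the separated molecules, that is 4.1 kcal/mol higher, in electronic energy in the gas phase. The same single points yield a reaction energy of -65.1 kcal/mol in electronic energy between the separate, relaxed molecules of the two sides at ωB97X-D/def2-SVP//B3LYP-D3(BJ)/def2-SVP in the gas phase.

One line remains on the board, with a new name and a new basis set, and there the calculation has a barrier of 11.7 kcal/mol in electronic energy above the separated molecules at PBE0-D3(BJ)/def2-TZVP//B3LYP-D3(BJ)/def2-SVP in the gas phase. With B3LYP-D3(BJ)/def2-SVP as the reference, PBE0-D3(BJ)/def2-TZVP//B3LYP-D3(BJ)/def2-SVP gives a barrier, counted from the separated molecules, that is 1.3 kcal/mol lower, in electronic energy in the gas phase. We close the column with a reaction energy of -62.0 kcal/mol in electronic energy between the separate, relaxed molecules of the two sides at PBE0-D3(BJ)/def2-TZVP//B3LYP-D3(BJ)/def2-SVP in the gas phase.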